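`C/C(OC(C)C)=[C:8]1\[CH2:3][C:2](=O)[O:4]1>>CC(OC(C)C)=[C:8]=[CH2:3].O=[C:2]=[O:4]`

`C/C(c1ccccn1)=[C:8]1\[CH2:3][C:2](=O)[O:4]1>>CC(c1ccccn1)=[C:8]=[CH2:3].O=[C:2]=[O:4]`

One class holds both reactions shown: taken from left to right as drawn, either one is a loss of carbon dioxide from a 4-alkylidene beta-lactone to an allene.

Both the isopropoxy member and the 2-pyridyl member have one molecule on the left-hand side and two on the right-hand side. The left-hand molecule holds a four-membered ring of three carbons and one oxygen, with a carbonyl group in the ring and a carbon-carbon double bond leaving the ring. The ring runs C8, C3, C2, O4 and back to C8: C3 is a methylene carbon, C2 the carbonyl carbon, and C8 carries the double bond outside the ring. On the right-hand side stand an allene, with C3 as its methylene end and C8 as its central carbon, and carbon dioxide, which holds C2 and O4. C3-C2 breaks and O4-C8 breaks, and the ring is gone. C3-C8 rises to a double bond, and C2-O4 rises to a double bond. The one changed group stands on the carbon bonded to C8, which also bears a methyl group. In the isopropoxy member it is an isopropoxy group, joined through its oxygen; in the 2-pyridyl member it is a 2-pyridyl ring, joined through the ring carbon next to nitrogen. On the left-hand side and on the right-hand side alike, this group sits next to C8, on an atom that is not itself among those whose bonds change.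

The four reaction energies are electronic energies, computed at B3LYP-D3(BJ)/def2-SVP; either member's reaction energy is a difference between the separate, relaxed molecules of the two sides: right-hand side less left-hand side; lower means more negative or less positive, and a lower member is named only where the two differ by more than 1.0 kcal/mol; the structures of reactants and products were optimised once, in the gas phase, and both media use them. The isopropoxy member has a reaction energy of -0.1 kcal/mol in the gas phase, the 2-pyridyl member one of 1.3 kcal/mol; the two differ by 1.4 kcal/mol, with the isopropoxy member the lower. Taken in a conductor-like polarizable continuum model of acetonitrile, the reaction energy is 1.6 kcal/mol in the isopropoxy member's case and 2.7 kcal/mol in the 2-pyridyl member's: a difference of 1.1 kcal/mol, and the isopropoxy member lies lower. Subtracting the isopropoxy member's reaction energy from the 2-pyridyl member's gives the energy of a formal exchange: the 2-pyridyl member's reaction forwards, the isopropoxy member's backwards. Between the gas phase and the conductor-like model of acetonitrile the shifts in reaction energy are +1.7 kcal/mol for the isopropoxy member, +1.4 kcal/mol for the 2-pyridyl member; with its sign, the difference is +1.4 kcal/mol before and +1.1 kcal/mol after the change, 0.3 kcal/mol apart. The count for this class covers 51 pairs built from 44 reactions: the median shift of a reaction energy is 1.4 kcal/mol in size, the median change of a difference 0.6 kcal/mol; eight in ten differences change by 1.2 kcal/mol or less; 29 pairs can be ranked in the gas phase, and in the conductor-like model of acetonitrile the ranking is unchanged in 22, reversed in none and lost, as too close, in 7; this pair is one of the pairs counted for the class. Given a further pair from this class, the difference in the gas phase serves as the estimate in the conductor-like model of acetonitrile, to within 1.2 kcal/mol eight times out of ten; in 22 of the 29 ranked pairs the lower member stays the same; for a single reaction energy the median shift is 1.4 kcal/mol: at least twice a difference's 0.6 kcal/mol; whether the continuum model is right in itself, these counts do not say. The rule, applied to this pair, misses by 0.3 kcal/mol, within the 1.2 kcal/mol allowed; the isopropoxy member stays the lower member, in the gas phase and in the conductor-like model of acetonitrile.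

How often such an estimate holds was counted on some computed cases of the class; for further cases it may hold less often.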